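The bonds that have to be made in `CCC[C:1]#[N+:3][S-:2].C/[CH:7]=[CH:8]\C=O>>CCC[C:1]1=[N:3][S:2][C@@H:7](C)[C@H:8]1C=O` are C1-C8 and S2-C7. The step drawn here, read from left to right, is a 1,3-dipolar cycloaddition of a nitrile sulfide to an alkene.

Nothing breaks outright in this scheme. Two bonds form, and two others go down in bond order. I read it the way I read any scheme, one partner at a time.

Take the nitrile sulfide `CCC[C:1]#[N+:3][S-:2]`. Its reacting end is a run of three atoms: C1, N3 and S2. C1 is triple-bonded to N3, and N3 is singly bonded to S2. The formal charges are drawn as plus on N3 and minus on S2. C1 carries a propyl group, an unbranched chain of three carbons, and this partner has no other substituent.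

Now the alkene `C/[CH:7]=[CH:8]\C=O`, an enal with four carbons. C7 and C8 are the two carbons of its double bond, and each holds one hydrogen. C7 carries a methyl group. C8 carries the aldehyde group, so the double bond stands directly next to the carbonyl. The methyl and aldehyde groups are drawn cis across C8-C7.

Then join the two partners. C1 bonds to C8, the carbon bearing the aldehyde group, and S2 bonds to C7, the carbon bearing the methyl group. C8-C7 drops to a single bond. C1-N3, drawn triple in the nitrile sulfide, is drawn double in the product `CCC[C:1]1=[N:3][S:2][C@@H:7](C)[C@H:8]1C=O`. The link between N3 and S2 is drawn single on both sides of the arrow, and the formal charges are gone from the drawn product.

S2, N3, C1, C8 and C7 now stand in one ring, in that sequence. The drawn product has a five-membered ring of one sulfur, one nitrogen and three carbons. The groups stay where the partners brought them: the propyl group on C1, the aldehyde group on C8, the methyl group on C7. C7 and C8 each keep one hydrogen and are drawn as stereocentres. The carbonyl of the aldehyde group is untouched in the drawing, and nothing leaves: every atom of both partners is in the product.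

A bond's progress is the share made of its change in Wiberg bond order from end to end of the path; the energies, electronic, in the gas phase, at B3LYP-D3(BJ)/def2-SVP, count from the complex of the two partners. 10.9 kcal/mol is the barrier, -24.6 kcal/mol the reaction energy. The saddle point in numbers: C1-C8 2.30 Å (bond order 0.26) and S2-C7 2.50 Å (bond order 0.39). There the two forming bonds have come 33% of their way on the mean; in its class, 410 steps computed alike, the median is 27% and eight of ten lie between 22% and 32%: this step lies at the upper edge of that span, within a point of its end. Halved at the median of their reaction energies, -33.6 kcal/mol, these steps show a median of 26% at the saddle points of the more downhill half and of 29% in the other half: in this class the bonds have come less far at the saddle points of the more downhill steps; this step is of the less downhill half. Taken class by class, 87 classes computed alike: the classes' saddle points lie at a median of 27% in the third with the most downhill median reaction energies (-107.9 kcal/mol to -31.5 kcal/mol), 39% in the middle third, 51% in the third at the uphill end (-9.5 kcal/mol to +39.7 kcal/mol); this step's class, at -33.6 kcal/mol, belongs to the first third; for related steps textbooks know this direction, the more downhill the earlier the saddle point, as the Hammond postulate. Eight of ten or more of the steps of this step's class keep within 5 points of its median; allow for as much on a next step of the class; less far the more downhill that next step is. On the same geometries the more reliable ωB97M-V/def2-TZVP gives this step a reaction energy of -35.0 kcal/mol. At ωB97M-V/def2-TZVP the median reaction energy for this step's class would be about -44 kcal/mol in place of -33.6 kcal/mol.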